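In `FC(F)[C:7]#[N+:5][S-:1].C[N:9]=[CH2:3]>>C[N:9]1[S:1][N:5]=[C:7](C(F)F)[CH2:3]1`, two bonds have to form: C7-C3 and S1-N9. Nothing is drawn as broken outright. C7-N5 is drawn triple on the left and double on the right, and C3-N9 drops to a single bond. S1, which carries the negative charge as drawn, ends up bonded to both N5 and N9, and the methylene end C3 ends up on C7, which keeps its difluoromethyl group. The product is a five-membered ring of one sulfur, two nitrogen and two carbon atoms.

The step drawn here, read from left to right, is a 1,3-dipolar cycloaddition of a nitrile sulfide to an imine. This way round is one of two ways in which these two partners could add; calculation alone does not settle which way such partners take in an experiment.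

How high is the saddle point between these structures, and how many numbers can carry the name of barrier for that one saddle point? Take the height alone for now. Throughout, energies are given in electronic energy at ωB97M-V/def2-TZVP//B3LYP-D3(BJ)/def2-SVP in the gas phase and a barrier is counted from the separated molecules, unless something else is named. For this step the calculation finds a barrier that comes to 11.4 kcal/mol above the separated molecules, in electronic energy at ωB97M-V/def2-TZVP//B3LYP-D3(BJ)/def2-SVP in the gas phase.

Does that figure move with the kind of energy, while the geometries stay as they are? Zero-point energy is the vibrational energy that a molecule retains even at absolute zero. With this term included, the step shows a barrier that comes to 12.5 kcal/mol above the separated molecules, in electronic energy with zero-point energy at ωB97M-V/def2-TZVP//B3LYP-D3(BJ)/def2-SVP in the gas phase. Enthalpy is the next kind, and there the calculation arrives at a barrier that comes to 11.9 kcal/mol above the separated molecules, in enthalpy at ωB97M-V/def2-TZVP//B3LYP-D3(BJ)/def2-SVP in the gas phase. Free energy comes next, with a barrier that comes to 24.6 kcal/mol above the separated molecules, in free energy (harmonic, 1 atm) at ωB97M-V/def2-TZVP//B3LYP-D3(BJ)/def2-SVP in the gas phase. A different treatment of the low modes yields a barrier that comes to 24.9 kcal/mol above the separated molecules, in free energy (low modes after Grimme, 1 atm) at ωB97M-V/def2-TZVP//B3LYP-D3(BJ)/def2-SVP in the gas phase. The choice of standard state brings a barrier that comes to 22.7 kcal/mol above the separated molecules, in free energy (harmonic, 1 M) at ωB97M-V/def2-TZVP//B3LYP-D3(BJ)/def2-SVP in the gas phase, and beside it a barrier that comes to 23.0 kcal/mol above the separated molecules, in free energy (low modes after Grimme, 1 M) at ωB97M-V/def2-TZVP//B3LYP-D3(BJ)/def2-SVP in the gas phase.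

What becomes of the electronic barrier when only the level changes, on the very same geometries? With the saddle point and the minima on both sides kept as optimised at B3LYP-D3(BJ)/def2-SVP, the barrier in electronic energy above the separated molecules in the gas phase comes to 5.7 kcal/mol at B3LYP-D3(BJ)/def2-SVP, 12.7 kcal/mol at B3LYP/6-31G(d), 8.7 kcal/mol at B3LYP-D3(BJ)/def2-TZVP, 7.5 kcal/mol at PBE0-D3(BJ)/def2-TZVP and 11.4 kcal/mol at ωB97M-V/def2-TZVP. Each of these can also be set against the level on which the geometries were optimised. Going from B3LYP-D3(BJ)/def2-SVP to B3LYP/6-31G(d)//B3LYP-D3(BJ)/def2-SVP, in electronic energy in the gas phase, raises the barrier, counted from the separated molecules, by 7.0 kcal/mol. In the same way, going from B3LYP-D3(BJ)/def2-SVP to B3LYP-D3(BJ)/def2-TZVP//B3LYP-D3(BJ)/def2-SVP, in electronic energy in the gas phase, raises the barrier, counted from the separated molecules, by 3.0 kcal/mol, and going from B3LYP-D3(BJ)/def2-SVP to PBE0-D3(BJ)/def2-TZVP//B3LYP-D3(BJ)/def2-SVP, in electronic energy in the gas phase, raises the barrier, counted from the separated molecules, by 1.8 kcal/mol.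

One question on the surroundings remains: does a continuum around the molecules move the barrier? For the polar nitrile solvent, going from the gas phase to a conductor-like polarizable continuum model of acetonitrile at B3LYP-D3(BJ)/def2-SVP, in electronic energy, raises the barrier, counted from the separated molecules, by 1.7 kcal/mol. Beside it stands a second value: going from the gas phase to the SMD (solvation model based on density) continuum model of acetonitrile at B3LYP-D3(BJ)/def2-SVP, in electronic energy, raises the barrier, counted from the separated molecules, by 1.6 kcal/mol. For the second solvent, going from the gas phase to a conductor-like polarizable continuum model of toluene at B3LYP-D3(BJ)/def2-SVP, in electronic energy, moves the barrier, counted from the separated molecules, by 0.9 kcal/mol: the two values count as about the same. Here too a second value stands beside it: going from the gas phase to the SMD (solvation model based on density) continuum model of toluene at B3LYP-D3(BJ)/def2-SVP, in electronic energy, raises the barrier, counted from the separated molecules, by 1.2 kcal/mol.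

What lies at the end of the path, at `CN1CC(C(F)F)=NS1`?

The step shows a -33.6 kcal/mol reaction energy between the minima at the two ends of the path, in electronic energy at B3LYP-D3(BJ)/def2-SVP in the gas phase.

The path ends with a -45.9 kcal/mol reaction energy between the minima at the two ends of the path, in electronic energy at ωB97M-V/def2-TZVP//B3LYP-D3(BJ)/def2-SVP in the gas phase.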